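`C=CC[N:2]=[N+:4]=[N-:8].FC(F)(F)OC[C:6]#[CH:9]>>C=CC[n:2]1[n:4][n:8][cH:9][c:6]1COC(F)(F)F`

`C=CC[N:2]=[N+:4]=[N-:8].COCC[C:6]#[CH:9]>>C=CC[n:2]1[n:4][n:8][cH:9][c:6]1CCOC`

The two reactions drawn here belong to one class: read from left to right, each is a 1,3-dipolar cycloaddition of an azide to an alkyne.

The trifluoromethoxy member and the methoxymethyl member share one azide, allyl azide. Its chain of three nitrogens runs from N2, which carries the allyl group, through N4 to the end nitrogen N8. The carbon-carbon double bond of the allyl group takes no part and stands unchanged in both products. The partner in each case is a terminal alkyne: C9 carries the hydrogen and C6 carries the side chain. Two bonds form, the same two in both members: N2-C6 and N8-C9. No bond is drawn as breaking. C6-C9 is a triple bond in the alkyne and a ring bond in the product, and N4-N8 also ends up as a ring bond. The difference between the members lies in the side chain. In each, C6 is bonded to a methylene carbon, and that methylene carries the group that differs: a trifluoromethoxy group in the trifluoromethoxy member, a methoxymethyl group in the methoxymethyl member. This group stands one carbon away from C6, a reacting atom. Each product is a five-membered ring of three nitrogens and two carbons, with the allyl group on N2, the hydrogen on C9 and the side chain on C6, right beside N2.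

The kind of energy and the medium stay the same throughout: electronic energy, in the gas phase; either member's barrier starts from the separated molecules; the energies at both levels rest on the geometries optimised at B3LYP-D3(BJ)/def2-SVP; gaps of 1.0 kcal/mol or less are left uncalled.

At B3LYP/def2-SVP one finds a barrier of 17.4 kcal/mol for the trifluoromethoxy member and of 21.5 kcal/mol for the methoxymethyl member: the trifluoromethoxy member has the lower one, by 4.1 kcal/mol.

For the trifluoromethoxy member the barrier at B3LYP-D3(BJ)/def2-SVP is 9.2 kcal/mol, for the methoxymethyl member it is 13.2 kcal/mol; the trifluoromethoxy member's is the lower by 4.0 kcal/mol.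

Going from B3LYP/def2-SVP to B3LYP-D3(BJ)/def2-SVP, the barrier of the trifluoromethoxy member moves by -8.2 kcal/mol, that of the methoxymethyl member by -8.3 kcal/mol; the methoxymethyl member's barrier less the trifluoromethoxy member's makes a gap of +4.1 kcal/mol before the change and of +4.0 kcal/mol after, a move of 0.1 kcal/mol.

For the 420 pairs counted in this class, which 327 reactions make up, the same change of level moves a barrier by 6.4 kcal/mol in the median and a pair's gap by 0.6 kcal/mol, sizes without sign; eight of ten gaps move by 1.4 kcal/mol or less; where the gap is called at B3LYP/def2-SVP, in 213 pairs, the order holds at B3LYP-D3(BJ)/def2-SVP in 163, turns in 7 and is too close to call in 43; this pair is one of those counted.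

Where a further pair of the class comes in, what the gap is at B3LYP/def2-SVP serves as the estimate at B3LYP-D3(BJ)/def2-SVP, and 1.4 kcal/mol is what eight of ten keep within; against a gap's 0.6 kcal/mol, a barrier's own median move is 6.4 kcal/mol: twice as much or more; these numbers are on the change of level alone, not on how true either level is.

The gap of this pair moves by 0.1 kcal/mol, which lies within the 1.4 kcal/mol of eight in ten; the order of the two holds, with the trifluoromethoxy member the lower at B3LYP/def2-SVP as at B3LYP-D3(BJ)/def2-SVP.

How often such an estimate holds was counted on some computed cases of the class; for further cases it may hold less often.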